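In `C[C:9]([CH3:10])=[C:5](C)[CH-:7][N+:4]#[C:8]c1ccccc1F>>C[C:9](=[CH2:10])/[C:5](C)=[CH:7]\[N:4]=[CH:8]\c1ccccc1F`, H10-C10 has to break and H10-C8 has to form. Check that against the labels, and take nothing on trust. H10 starts on C10, a methyl carbon bonded to C9. C9 carries a second methyl group and is double-bonded to C5, which carries a methyl group of its own. C5 is bonded to C7, the carbon with one hydrogen and the formal negative charge. C7 is bonded to N4, which bears the formal positive charge, and N4 is bonded to C8, which carries the ring with its fluorine on the carbon next to the point of attachment. Counted along that chain, C10, C9, C5, C7, N4 and C8 make six heavy atoms, and H10 has to get from one end of the chain to the other. The skeleton is redrawn as well: C10-C9 rises to a double bond, C5-C7 rises to a double bond, C9-C5 drops to a single bond, and N4-C8 drops from a triple to a double bond. In the product C10 is a methylene end, C8 carries the former H10, and no formal charge is left.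

The step drawn here, read from left to right, is a [1,6] shift of hydrogen from a methyl group, cis to the dipole on the far carbon of the vinyl group, to the nitrile carbon of a C-vinyl nitrile ylide, giving a 2-azatriene.

The drawing gives where the atoms start and where they end; heights and distances have to come from the calculation. Unless something else is named, barriers are counted from the minimum at the reactant end of the path and given in electronic energy, in the gas phase, at B3LYP-D3(BJ)/def2-SVP. Charges are IAO charges and bond orders are Wiberg bond orders in the IAO basis.

Take H10 and its two carbons: how far is it from C8, and how far from C10? At 27% of the stretch of the path in which the bonds change, the electronic energy at B3LYP-D3(BJ)/def2-SVP in the gas phase is 5.5 kcal/mol above the minimum at the reactant end of the path, with H10-C8 at 1.85 Å (bond order 0.10), H10-C10 at 1.13 Å (0.84).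

Where on this stretch does the transition state lie? The transition state comes at 56% of the stretch of the path in which the bonds change. How high does it stand? The calculation gives a barrier that comes to 8.2 kcal/mol above the minimum at the reactant end of the path, in electronic energy at B3LYP-D3(BJ)/def2-SVP in the gas phase. Beside it stands a barrier that comes to 12.3 kcal/mol above the minimum at the reactant end of the path, in electronic energy at ωB97M-V/def2-TZVP//B3LYP-D3(BJ)/def2-SVP in the gas phase. How far have the bond changes come there? Judged by how far the bond changes have come at the transition state, 38% on average (under 40% early, over 60% late), the transition state is early; the per cent of the stretch says where it lies on the way, which is another measure. The path has a single stage.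

Back to H10: which of C8 and C10 holds it at the next point we check? At 74% of the stretch of the path in which the bonds change, the electronic energy at B3LYP-D3(BJ)/def2-SVP in the gas phase is 0.7 kcal/mol below the minimum at the reactant end of the path, with H10-C8 at 1.15 Å (bond order 0.75), H10-C10 at 1.63 Å (0.17). At 74% of that stretch the path is not yet at its end: the energy there lies 22.2 kcal/mol above the minimum at the product end of the path. The whole step carries a reaction energy of -22.9 kcal/mol between the minima at the two ends of the path, in electronic energy at B3LYP-D3(BJ)/def2-SVP in the gas phase.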